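`C=[C:2]=[CH:4]C.C[C:1](N)=[O:9]`

Groups at the reacting atoms, as drawn: C4 bears a methyl group and one hydrogen, C2 is the central allene carbon with a methylene end on its far side, and C1 bears a methyl group and an amino group beside its double bond to O9, all in `C=[C:2]=[CH:4]C.C[C:1](N)=[O:9]>>C=[C:2]1[C:1](C)(N)[O:9][CH:4]1C`. A carbon-carbon bond forms, a carbon-oxygen bond forms, a carbon-carbon double bond becomes a single bond and a carbon-oxygen double bond becomes a single bond: this pattern the step shares with the other members of its class, steps that start from two molecules, all from a public data set, all recomputed alike. The sorting looks at the changing bonds and at which of them share an atom, at nothing beyond in the molecules; the members hold up to 10 non-hydrogen atoms. The left-hand molecule is an allene with one methyl group, and the right-hand molecule is acetamide. C2 holds two double bonds, one to C4 and one to the methylene end, and carries no hydrogen. C1 is the carbonyl carbon of the amide, and O9 is its carbonyl oxygen, bonded to C1 alone. Two bonds form: C1-C2 joins the amide carbon to the central allene carbon, and O9-C4 joins the carbonyl oxygen to the methyl-bearing end of the allene. C4-C2 drops to a single bond, and C1-O9 drops to a single bond. New in the product is an oxetane, a ring of four atoms made of O9 and three carbons. In it C1 bears O9 and C2 beside its methyl and amino groups, C2 bears the exocyclic methylene, and C4 bears O9 beside its methyl group and hydrogen. Barriers from the separated molecules, in electronic energy, in the gas phase, on geometries optimised at B3LYP-D3(BJ)/def2-SVP. At B3LYP-D3(BJ)/def2-SVP this step's barrier is 56.6 kcal/mol, at ωB97M-V/def2-TZVP 60.3 kcal/mol: a move by +3.7 kcal/mol. Eight of ten of the 193 steps of its class computed alike show a move between -0.5 kcal/mol and +3.1 kcal/mol, with a median of +1.0 kcal/mol: this step lies over the upper end of that span. The class's median move, +1.0 kcal/mol, is smaller than the allowance, so it is the allowance that counts; the barrier at ωB97M-V/def2-TZVP of a next step computed alike is estimated by its barrier at B3LYP-D3(BJ)/def2-SVP with the class's median added, give or take 2.1 kcal/mol: of the steps counted, eight of ten or more bear that out. Taken as it is, this step's barrier at B3LYP-D3(BJ)/def2-SVP misses the one at ωB97M-V/def2-TZVP by 3.7 kcal/mol; adding the median gives 57.6 kcal/mol and leaves 2.7 kcal/mol: outside the allowance. This step belongs to the 193 steps counted.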